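What barrier and what kind of transition state belong to the rearrangement `[H]/[N:3]=[C:5](\C)[C:7](=C)[C:2](N)=O>>C=[C:7]=[C:5](C)[NH:3][C:2](N)=O`?

The forecaster thought of an intramolecular shift that would carry the carbamoyl carbon C2 from C7 to the imine nitrogen N3. The structures give the frame for that thought. In the reactant, N3 carries a hydrogen and is doubly bound to C5. C5 also carries a methyl group and C7. C7 carries a methylene end through a double bond and is singly bound to C2, and C2 bears the carbonyl oxygen and an amino group. In the product, C2 sits on N3, while C5 and the methylene carbon are both doubly bound to C7 in an allene unit. C2-N3 forms and C2-C7 breaks. C7-C5 rises to a double bond, and C5-N3 drops to a single bond.

The forecaster reasoned that the in-plane lone pair of N3 would add to the carbonyl carbon while C2-C7 stretched and broke. It pictured the molecule folding so that N3, C5, C7 and C2 would make a four-membered arrangement. The electrons of the breaking bond should fall into the linkage between C5 and C7, and that would produce the cumulated allene. The forecaster argued that an attack of this kind would be pseudopericyclic in character, so the four-membered ring should escape the full penalty that such rings usually carry. The forecaster expected the tight geometry to cost energy. The carbonyl should also lose its conjugation with the alkene on the way up. The allene skeleton should lie above the conjugated reactant in energy. The forecaster concluded that the barrier would be considerable yet short of prohibitive.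

For the geometry, the forecaster expected the two partial bonds to be long and comparable, with C2-N3 a little shorter than C2-C7. The forecaster judged the step to be modestly uphill. It concluded that the transition state would be central.

Now to what the calculation gives. What follows is electronic energy at B3LYP-D3(BJ)/def2-SVP in the gas phase wherever nothing else is named, with each barrier counted from the minimum at the reactant end of the path. The path runs in one stage. The energy of the step as a whole is the natural place to begin, and the calculation assigns it a 13.8 kcal/mol reaction energy in electronic energy between the minima at the two ends of the path at B3LYP-D3(BJ)/def2-SVP in the gas phase. For the climb itself the answer is a barrier in electronic energy above the minimum at the reactant end of the path at B3LYP-D3(BJ)/def2-SVP in the gas phase that comes to 68.0 kcal/mol. The blind forecast of 36.0 kcal/mol for the barrier in electronic energy above the minimum at the reactant end of the path at B3LYP-D3(BJ)/def2-SVP in the gas phase lies 32.0 kcal/mol under the calculated value.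

The geometry comes next, one partial bond at a time. The forming bond has as its reference C2-N3 measuring 1.40 Å at the product end of the path. Against it stands C2-N3 measuring 1.59 Å at the transition state. The forecast of 1.85 Å for C2-N3 is 0.26 Å longer than the calculated value.

The breaking bond starts out with C2-C7 measuring 1.53 Å at the reactant end of the path. The optimised saddle structure then has C2-C7 measuring 2.10 Å at the transition state. The forecast of 1.95 Å for C2-C7 is 0.15 Å shorter than the calculated value and counts as a hit.

Lengths alone leave open how the electrons are shared among the four atoms of the ring. By bond order is meant the Wiberg bond order in the IAO basis, by charge the IAO charge. The two bonds that exchange C2 between its partners come out with a bond order of 0.71 for C2-N3 at the transition state and a bond order of 0.41 for C2-C7. The two remaining bonds of the ring, C7-C5 and C5-N3, come out with a bond order of 1.15 for C7-C5 and a bond order of 1.60 for C5-N3.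

The atoms tell their part as well. N3 goes from -0.43 e on N3 at the reactant end of the path to -0.24 e on N3 at the transition state. C7 goes from -0.07 e on C7 at the reactant end of the path to -0.26 e on C7 at the transition state. C2 goes from 0.42 e on C2 at the reactant end of the path to 0.48 e on C2 at the transition state.

Progress along the path can be put in shares of each bond's whole change. C2-N3 has covered 66% of the way to its product bond order, and C2-C7 has covered 57% of the way to its product bond order. The two forming and breaking bonds have made 62% of their change in bond order on average, and the calculation adds a synchronicity of 0.93 at the transition state. As for the position on the path, the blind forecast that the transition state would be central does not hold: the saddle point is late.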